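`N#C[C:7]#[N+:3][O-:4].O=C1C=C(Cl)C(=O)[CH:8]=[CH:1]1`

The ring of atoms in which the bonds change is, at the saddle point, a ring of five: C7, N3, O4, C8 and C1, in the reaction `N#C[C:7]#[N+:3][O-:4].O=C1C=C(Cl)C(=O)[CH:8]=[CH:1]1>>N#C[C:7]1=[N:3][O:4][C@@H:8]2C(=O)C(Cl)=CC(=O)[C@H:1]12`.

Which atoms does each molecule bring? The open-chain molecule `N#C[C:7]#[N+:3][O-:4]` brings three. C7 carries the cyano group and is joined to N3 by a triple bond; N3 bears a formal plus charge, and O4, at the end of the chain, bears a formal minus charge. The six-membered ring `O=C1[CH:1]=[CH:8]C(=O)C(Cl)=C1` brings two, C8 and C1, each with one hydrogen.

Which double bond of the ring takes part? The ring holds two carbon-carbon double bonds. One of them carries the chlorine, and the other is C1-C8, with a hydrogen on each of its ends. The product still shows the chlorine-bearing double bond, and both carbonyl groups are drawn there as in the reactant.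

Which way round do the ends join? C7 bonds to C1, and O4 bonds to C8. C8 stands next to the carbonyl carbon whose other neighbour bears the chlorine, and C1 stands next to the second carbonyl carbon.

What becomes of the bonds inside the ring of reacting atoms? C7-C1 and O4-C8 are the two new bonds, and no bond breaks as drawn. C1-C8 drops to a single bond. C7-N3, triple in the reactant, is drawn double in the product, while N3-O4 is drawn single on both sides.

What does the product look like? It has two rings that share C1-C8, and the cyano group stays on C7. The formal charges on N3 and O4 are gone, and C8 and C1 are now stereocentres.

No structure was relaxed in a solvent: each number there rests on single points at the gas-phase geometries and is set against the gas phase; energies are electronic, at B3LYP-D3(BJ)/def2-SVP, the barrier counted from the complex of the two partners; 0.5 kcal/mol or less counts as about the same.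

The calculation gives this step a barrier of 14.5 kcal/mol in the gas phase.

With the conductor-like model, acetonitrile lowers the barrier by 0.1 kcal/mol; toluene lowers it by 0.1 kcal/mol: both count as about the same as in the gas phase.

With SMD, acetonitrile raises the barrier by 0.1 kcal/mol; toluene raises it by 0.7 kcal/mol: the first counts as about the same as in the gas phase.

For toluene SMD leaves the barrier 0.8 kcal/mol above the conductor-like model's, the larger of the two gaps between the models.

The charges are IAO charges.

The labelled atoms are C7, N3 and O4 of the open chain and C8 and C1 of the six-membered ring, and at them C7-C1 and O4-C8 form, C1-C8 drops to a single bond, and C7-N3 is drawn double in the product.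

Signs aside, the labelled atoms bear 0.16 e less charge at the transition state than at the reactant end of the path.

Take 100 steps computed alike whose labelled atoms bear over 0.10 e less charge, signs aside, at the transition state: acetonitrile in the conductor-like model lowers the barrier in 30 of them, leaves it about the same in 35 and raises it in 35; this step is among the 35 with about the same barrier; in SMD acetonitrile leaves this step's barrier about the same.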